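I start with what is drawn. The first reactant is `C[N-:8][N+:5]#[C:1]C(F)(F)F`. C1 carries a trifluoromethyl group and is joined to N5. N8 carries a methyl group and the negative formal charge. N5 sits between them with the positive formal charge. The alkene is `CC[C:4](C)=[CH2:6]`. C6 is a bare methylene end. C4 carries a methyl group and an ethyl group.

Each end of one molecule must find an end of the other. I see two ways to pair them. One way joins C1 to C4 and N8 to C6. Here C1-C4 and N8-C6 form, and the product is `CC[C@@:4]1(C)[CH2:6][N:8](C)[N:5]=[C:1]1C(F)(F)F`. This is the substituted carbon at carbon path. The other way joins C1 to C6 and N8 to C4. Here C1-C6 and N8-C4 form, and the product is `CC[C@@:4]1(C)[CH2:6][C:1](C(F)(F)F)=[N:5][N:8]1C`. This is the substituted carbon at nitrogen path. Two bonds form on each path, C1-N5 drops from a triple to a double bond, and C4-C6 drops to a single bond. At each transition state the reacting atoms form a ring of five atoms.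

What would one expect from these structures alone? The forecaster reasoned that C1 and C4 would be the two most encumbered ends. It reasoned that pairing them would push the trifluoromethyl group against the methyl and ethyl groups on C4. The other pairing should leave the trifluoromethyl group facing the open methylene. The forecaster argued that the trifluoromethyl group would make the first reactant electron-poor and put its accepting orbital mainly on C1. The alkyl groups should make the alkene electron-rich and place the largest donor coefficient on C6. The forecaster reasoned that the strongest overlap would then be C1 with C6. The forecaster expected that both effects would reinforce each other. The forecaster expected that the substituted carbon at nitrogen path would have the lower barrier, and it guessed a definite gap in kilocalories per mole.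

What follows is electronic energy at ωB97M-V/def2-TZVP on geometries from B3LYP-D3(BJ)/def2-SVP in the gas phase wherever nothing else is named, with each barrier counted from the separated molecules. On the direction, the blind forecast that the substituted carbon at nitrogen path would have the lower barrier holds: the barrier in electronic energy above the separated molecules at ωB97M-V/def2-TZVP//B3LYP-D3(BJ)/def2-SVP in the gas phase on the substituted carbon at nitrogen path, 7.1 kcal/mol, is lower than that on the substituted carbon at carbon path, 9.2 kcal/mol. The blind forecast of 4.0 kcal/mol for the gap by which the substituted carbon at nitrogen path would lie below the other, both barriers taken in electronic energy above the separated molecules at ωB97M-V/def2-TZVP//B3LYP-D3(BJ)/def2-SVP in the gas phase, came out 1.9 kcal/mol too large, which counts as a hit.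

Next I walk each path to its saddle point. The bond orders are of Wiberg's kind, in the IAO basis, at B3LYP-D3(BJ)/def2-SVP. I take the substituted carbon at carbon path now. Its saddle point shows lengths of 2.36 Å for C1-C4 and 2.42 Å for N8-C6 at the transition state of the substituted carbon at carbon path. There, the two forming bonds have made 23% of their change in bond order on average. I note a synchronicity of 0.94 at the transition state of the substituted carbon at carbon path.

Now the other path. Its saddle point shows lengths of 2.27 Å for C1-C6 and 2.65 Å for N8-C4 at the transition state of the substituted carbon at nitrogen path. At this point, the two forming bonds have made 19% of their change in bond order on average. I write down a synchronicity of 0.72 at the transition state of the substituted carbon at nitrogen path. The transition state is early in both paths.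

Time to set the two barriers side by side. The substituted carbon at nitrogen path is favoured over the substituted carbon at carbon path, of the paths computed. For the gap, the barrier in electronic energy above the separated molecules at ωB97M-V/def2-TZVP//B3LYP-D3(BJ)/def2-SVP in the gas phase of the substituted carbon at carbon path lies 2.1 kcal/mol above that of the substituted carbon at nitrogen path.

What sets the two transition states apart? I ask about progress. The mean share of their change in bond order that the two forming bonds have made at the transition state of the substituted carbon at nitrogen path, 19%, and that at the transition state of the substituted carbon at carbon path, 23%, are about the same. I turn to synchronicity. The synchronicity at the transition state of the substituted carbon at carbon path, 0.94, is larger than that at the transition state of the substituted carbon at nitrogen path, 0.72.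

The products come next. The reaction energy in electronic energy between the separate, relaxed molecules of the two sides at ωB97M-V/def2-TZVP//B3LYP-D3(BJ)/def2-SVP in the gas phase on the substituted carbon at nitrogen path, -74.8 kcal/mol, is lower than that on the substituted carbon at carbon path, -72.5 kcal/mol.

One check remains, at the level of the geometries. The barrier in electronic energy above the separated molecules at B3LYP-D3(BJ)/def2-SVP in the gas phase on the substituted carbon at carbon path, 3.5 kcal/mol, is higher than that on the substituted carbon at nitrogen path, 1.9 kcal/mol.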